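One hydrogen has been replaced, and nothing else: `C/N=C(\C)Oc1ccc(-c2ncco2)cc1` carries an oxazol-2-yl group where `C/N=C(\C)Oc1ccccc1` carries a hydrogen. Labelled, the step of the oxazol-2-yl member is written `C/[N:7]=[C:6](\C)[O:1][c:8]1ccc(-c2ncco2)cc1>>C[N:7]([C:6](C)=[O:1])[c:8]1ccc(-c2ncco2)cc1`, and the hydrogen member has the same labels on its reacting atoms. The aryl carbon C8 moves from O1 to N7. The new group stands on the ring carbon opposite C8. This is a change further off, on neither an atom that gains or loses a bond nor a neighbour of one.

What has to happen in each molecule can be read from the drawing. C8-N7 forms and C8-O1 breaks, while O1-C6 rises to a double bond and C6-N7 drops to a single bond.

Can a group this remote from the reacting atoms touch the barrier at all? If it does, in which direction, and by how much? Does anything differ at the saddle point, and does the end of the step differ? The drawing answers none of these.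

A barrier can only be judged once it is clear what is being counted: unless something else is named, an energy here is an electronic energy at ωB97M-V/def2-TZVP on geometries from B3LYP-D3(BJ)/def2-SVP in the gas phase, and a barrier is counted from the reactant at its lowest located minimum. Between the two structures, from the hydrogen member to the oxazol-2-yl member the barrier in electronic energy above the reactant at its lowest located minimum at ωB97M-V/def2-TZVP//B3LYP-D3(BJ)/def2-SVP in the gas phase goes down by 2.5 kcal/mol, from 41.1 kcal/mol to 38.6 kcal/mol.

A barrier is one number. What has to be known next is the state of the reacting atoms at each saddle point. Where on the path does each of them lie? The transition state is central in both members.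

The group is attached to the ring that holds C8. The bonds to ask about are then those at C8: C8-O1, which breaks, and C8-N7, which forms. How far have these two come, and what charge sits on C8, on O1 and on N7? These terms need a definition: by bond order is meant the Wiberg bond order in the IAO basis, by charge the IAO charge, at B3LYP-D3(BJ)/def2-SVP. With that settled, the two members are about the same in the mean share of their change in bond order that the two forming and breaking bonds have made, the charge on C8, the charge on O1 and the charge on N7, all at the transition state.

How evenly do the bonds change within each member? The calculation has a synchronicity of 0.92 at the transition state of the hydrogen member and a synchronicity of 0.87 at the transition state of the oxazol-2-yl member.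

The far end of the step is a separate question. With C6 doubly bonded to O1 and C8 bonded to N7, how do the two products stand against their reactants? In the calculation, the reaction energy in electronic energy between the separate, relaxed molecules of the two sides at ωB97M-V/def2-TZVP//B3LYP-D3(BJ)/def2-SVP in the gas phase for the hydrogen member, -20.1 kcal/mol, and that for the oxazol-2-yl member, -19.5 kcal/mol, are about the same.

One check remains: the same pair of barriers at the level used for the geometries. There, the barrier in electronic energy above the reactant at its lowest located minimum at B3LYP-D3(BJ)/def2-SVP in the gas phase for the oxazol-2-yl member, 38.7 kcal/mol, is lower than that for the hydrogen member, 40.8 kcal/mol.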